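`[N-:1]=[N+:6]=[O:9].C[Si](C)(C)[C:3]#[CH:5]`

A trimethylsilyl group sits on C3, one end of the triple bond in `[N-:1]=[N+:6]=[O:9].C[Si](C)(C)[C:3]#[CH:5]>>C[Si](C)(C)[c:3]1[n:1][n:6][o:9][cH:5]1`. As drawn, from left to right, this step is a 1,3-dipolar cycloaddition of nitrous oxide to an alkyne. In `[N-:1]=[N+:6]=[O:9]` the three atoms form an unbranched chain N1, N6, O9: N1 at one end carries the formal negative charge, N6 in the middle carries the formal positive charge, and O9 stands at the other end, with a double bond drawn on each side of N6. In the alkyne `[CH:5]#[C:3][Si](C)(C)C`, C5, the other carbon of the triple bond, bears one hydrogen. Two bonds form, O9-C5 and N1-C3, each between an end of the chain and a carbon of the triple bond. The product `C[Si](C)(C)[c:3]1[cH:5][o:9][n:6][n:1]1` has a ring of five atoms, and the triple bond C5-C3 of the alkyne is a ring bond there. As its zero a barrier has the separated molecules; the structures are the gas-phase ones throughout, and a solvent model is laid on them in single-point calculations; the barriers told here are electronic energies, all at B3LYP-D3(BJ)/def2-SVP. From a conductor-like polarizable continuum model of acetonitrile to the SMD (solvation model based on density) continuum model of acetonitrile this step's barrier goes from 23.1 kcal/mol to 21.4 kcal/mol; the shift with the change of model is -1.7 kcal/mol. With 119 steps of this class counted, the median of the shifts is -1.1 kcal/mol, and -1.3 kcal/mol to -0.7 kcal/mol is the span of eight in ten; this step belongs to those counted and lies below that span. For a further step that belongs to this class, the barrier in the conductor-like model of acetonitrile less 1.1 kcal/mol serves as the estimate of the one in the SMD model of acetonitrile; that estimate has a margin of 0.4 kcal/mol (so far does the span reach from its median); such a margin leaves each model's own error aside. Taking this step as the case, 23.1 kcal/mol less 1.1 kcal/mol is 22.0 kcal/mol; computed in the SMD model of acetonitrile, the barrier is 21.4 kcal/mol, so that 0.6 kcal/mol lies between the two, outside the margin; with nothing taken off the gap would be 1.7 kcal/mol.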